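`C[C:6]([CH3:4])=[C:9](C)[C:7](C(F)F)=[O:5]`

I start with what is drawn. C7 carries O5 as its carbonyl oxygen, and it also carries a difluoromethyl group. C9 is bonded to C7, bears a methyl group and is double-bonded to C6. C6 bears two methyl groups, and C4 is the carbon of one of them. H4 sits on C4. So C4 and O5 stand at the two ends of the chain C4, C6, C9, C7, O5.

The step as drawn is `C[C:6]([CH3:4])=[C:9](C)[C:7](C(F)F)=[O:5]>>C[C:6](=[CH2:4])/[C:9](C)=[C:7](/C(F)F)[OH:5]`.

As drawn, from left to right, this step is a [1,5] sigmatropic shift of hydrogen from a methyl group, cis to the carbonyl group, to the oxygen of an enone or enal, giving a dienol.

Now I list the bonds. H4-O5 forms. H4-C4 breaks. C4-C6 rises to a double bond. C9-C7 rises to a double bond. C6-C9 drops to a single bond. C7-O5 drops to a single bond. I settle on that and go on.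

What would the structures alone lead one to think? The forecaster pictured H4 passing from C4 to O5 through a ring of H4, C4, C6, C9, C7 and O5. The forecaster reasoned that both bond changes would belong to one cyclic shift of electrons. It expected the two bonds to change together, in one stage with one saddle. The forecaster argued that the ring would keep carbon, hydrogen and oxygen off a straight line. It expected that to show in the height of the barrier. The forecaster reasoned that turning a ketone into an enol would cost energy. So the step should be uphill, and the transition state should lie late, close to the dienol.

Now I turn to the calculation. The level is B3LYP-D3(BJ)/def2-SVP in the gas phase, the energies are given in electronic energy and a barrier is counted from the minimum at the reactant end of the path, unless something else is named. Bond orders are Wiberg bond orders in the IAO basis.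

I look at H4, C4 and O5. 8% of the way along the stretch of the path in which the bonds change, the electronic energy at B3LYP-D3(BJ)/def2-SVP in the gas phase lies 9.9 kcal/mol above the minimum at the reactant end of the path; H4-O5 measures 1.77 Å (bond order 0.06), H4-C4 measures 1.10 Å (0.86).

Where does the transition state lie? 43% of the stretch of the path in which the bonds change lies before the transition state.

How high is it? I take two readings. One is a barrier of 29.0 kcal/mol above the minimum at the reactant end of the path, in electronic energy at ωB97M-V/def2-TZVP//B3LYP-D3(BJ)/def2-SVP in the gas phase. The other is a barrier of 25.8 kcal/mol above the minimum at the reactant end of the path, in electronic energy at B3LYP-D3(BJ)/def2-SVP in the gas phase. The blind forecast of 36.0 kcal/mol for the barrier in electronic energy above the minimum at the reactant end of the path at B3LYP-D3(BJ)/def2-SVP in the gas phase turned out 10.2 kcal/mol too high.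

How far have the bonds moved at that saddle? The blind forecast that the transition state would be late does not hold: the two forming and breaking bonds have made 53% of their change in bond order at the transition state, on average: by that measure (under 40% early, over 60% late) it is central; where it lies on the way, in per cent of the stretch, is another measure.

Next, the form of the profile. The blind forecast that the path would run in one stage holds: the path runs in one stage.

Which moves first, H4-C4 or H4-O5? The forecast that the two bonds would change together along the path is left without a verdict here.

I go on along the path and read H4-O5 and H4-C4 again. 49% of the way along the stretch of the path in which the bonds change, the electronic energy at B3LYP-D3(BJ)/def2-SVP in the gas phase lies 24.6 kcal/mol above the minimum at the reactant end of the path; H4-O5 measures 1.15 Å (bond order 0.53), H4-C4 measures 1.47 Å (0.31).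

The path goes on beyond the point at 49% of that stretch: the energy there is still 15.1 kcal/mol above the minimum at the product end of the path. The calculation finds a 9.5 kcal/mol reaction energy between the minima at the two ends of the path, in electronic energy at B3LYP-D3(BJ)/def2-SVP in the gas phase.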